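`C[C@:1]12[CH:11]=[CH:9][C@H:4]([C:3](=O)[O:6]1)[C:10](CO)=[CH:5]2`

A: No bond has to be made here, and two have to break, C4-C3 and C1-O6: `C[C@:1]12[CH:11]=[CH:9][C@H:4]([C:3](=O)[O:6]1)[C:10](CO)=[CH:5]2>>C[c:1]1[cH:11][cH:9][cH:4][c:10](CO)[cH:5]1.O=[C:3]=[O:6]`. The step drawn here, read from left to right, is a retro-Diels-Alder loss of carbon dioxide from the bicyclic adduct of a 2-pyrone and an alkyne.

B: Read the reactant to me atom by atom.

A: C1 carries the methyl group and is bonded to O6, C5 and C11. C4 carries one hydrogen and is bonded to C3, C9 and C10. Between these two bridgehead carbons run three links of two atoms each: C3 and O6, then C9 and C11, then C10 and C5.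

B: And the hydroxymethyl group?

A: It stands on C10, and C5 lies between C10 and C1, so the two substituents of the ring end up with one ring carbon between them.

B: What becomes of the bridge through C3?

A: C3 holds a carbonyl oxygen and is joined to O6. With C4-C3 and C1-O6 broken, these atoms leave as carbon dioxide, and O6-C3 rises to a double bond.

B: Which atoms stay on in the ring?

A: The six carbons C1, C11, C9, C4, C10 and C5 remain as the ring of the product. C1 keeps the methyl group, C5 and C11; C4 keeps its hydrogen, C9 and C10.

B: Then walk the path from the reactant end.

A: Barriers are counted from the minimum at the reactant end of the path; unless something else is named they are given in electronic energy, in the gas phase, at B3LYP-D3(BJ)/def2-SVP. By bond order is meant the Wiberg bond order in the IAO basis. Look at C4-C3 and C1-O6. 1% into the stretch of the path in which the bonds change, the electronic energy at B3LYP-D3(BJ)/def2-SVP in the gas phase stands at 3.7 kcal/mol above the minimum at the reactant end of the path; C4-C3 is 1.55 Å long (bond order 0.89), C1-O6 is 1.58 Å long (0.79).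

B: Do C4-C3 and C1-O6 change together or one after the other?

A: Along the path C1-O6 changes before C4-C3. In numbers, C1-O6 is half changed at 33% of the stretch of the path in which the bonds change, and C4-C3 is half changed at 54% of that stretch. Along the path the bonds change in one stage.

B: Where does the transition state lie?

A: The transition state lies at 32% of the stretch of the path in which the bonds change.

B: How high does it stand?

A: For the barrier the calculation has a 10.7 kcal/mol barrier in electronic energy above the minimum at the reactant end of the path at B3LYP-D3(BJ)/def2-SVP in the gas phase. Beside it stands a 15.8 kcal/mol barrier in electronic energy above the minimum at the reactant end of the path at ωB97M-V/def2-TZVP//B3LYP-D3(BJ)/def2-SVP in the gas phase.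

B: How far have the bond changes come at that saddle point?

A: Judged by how far the bond changes have come at the transition state, 34% on average (under 40% early, over 60% late), the transition state is early; the per cent of the stretch says where it lies on the way, which is another measure. Back to C4-C3 and C1-O6 there. 32% into the stretch of the path in which the bonds change, the electronic energy at B3LYP-D3(BJ)/def2-SVP in the gas phase stands at 10.7 kcal/mol above the minimum at the reactant end of the path; C4-C3 is 1.68 Å long (bond order 0.73), C1-O6 is 1.93 Å long (0.44). At 32% of that stretch the path is not yet at its end: the energy there lies 62.7 kcal/mol above the minimum at the product end of the path. Between the two ends the calculation has a -52.0 kcal/mol reaction energy in electronic energy between the minima at the two ends of the path at B3LYP-D3(BJ)/def2-SVP in the gas phase. On the same geometries the more reliable ωB97M-V/def2-TZVP gives this step a reaction energy of -44.8 kcal/mol.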